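I begin at the reactant end, with the two molecules as drawn. The step is `COC[N:8]=[N+:9]=[N-:7].CC(=O)[C:1](C)=[CH2:3]>>COC[N:8]1[N:9]=[N:7][C@:1](C)(C(C)=O)[CH2:3]1`. The azide is `COC[N:8]=[N+:9]=[N-:7]`. Its chain has three nitrogens: N8, N9 and N7. N9 carries the formal plus charge and N7 the formal minus charge. N8 is bonded to a methylene carbon, and that carbon to the methoxy oxygen. The alkene is `[CH2:3]=[C:1](C)C(C)=O`. C1 and C3 share its double bond. C3 is a methylene end. C1 carries a methyl group and an acetyl group.

The step drawn here, read from left to right, is a 1,3-dipolar cycloaddition of an azide to an alkene.

Now I compare the two sides. N8-C3 forms. N7-C1 forms. Those are the two new bonds. So the methylene end C3 meets N8, the nitrogen with the methoxymethyl group, and the substituted carbon C1 meets the terminal nitrogen N7. A ring closes through N8, N9, N7, C1 and C3, five atoms as drawn. C3-C1 drops to a single bond. N8-N9 drops to a single bond. The formal charges on N9 and N7 are gone in the drawn ring. C1 now has four different neighbours: N7, C3, the methyl group and the acetyl group.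

Before any number I fix the terms. What follows is electronic energy at B3LYP-D3(BJ)/def2-SVP in the gas phase, with each barrier counted from the complex of the two partners, wherever nothing else is named. Bond orders are Wiberg bond orders in the IAO basis and charges are IAO charges.

I look at N8-C3 and N7-C1 near the reactant side. In the calculation, once 4% of the stretch of the path in which the bonds change lies behind, the electronic energy at B3LYP-D3(BJ)/def2-SVP in the gas phase has come to 6.7 kcal/mol above the complex of the two partners; N8-C3 measures 2.46 Å (bond order 0.08), N7-C1 measures 2.71 Å (0.04).

Where does the transition state lie? The transition state lies at 43% of the stretch of the path in which the bonds change.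

How high does it stand? The calculation gives a 15.0 kcal/mol barrier in electronic energy above the complex of the two partners at B3LYP-D3(BJ)/def2-SVP in the gas phase. Beside it stands a 19.6 kcal/mol barrier in electronic energy above the complex of the two partners at ωB97M-V/def2-TZVP//B3LYP-D3(BJ)/def2-SVP in the gas phase.

Is the transition state early or late? Early or late is judged here by the bond orders: on average the two forming bonds have come 34% of their way at the transition state (early under 40%, late over 60%), which makes it early; the place on the way, in per cent of the stretch, is a second measure. Along the path the bonds change in one stage.

What do N8-C3 and N7-C1 show further along? On the computed path, once 49% of the stretch of the path in which the bonds change lies behind, the electronic energy at B3LYP-D3(BJ)/def2-SVP in the gas phase has come to 14.5 kcal/mol above the complex of the two partners; N8-C3 measures 1.97 Å (bond order 0.48), N7-C1 measures 2.22 Å (0.35). The point at 49% of that stretch is not the path's end: its energy stands 35.3 kcal/mol above the minimum at the product end of the path. The step has a reaction energy of -20.8 kcal/mol in electronic energy between the minima at the two ends of the path at B3LYP-D3(BJ)/def2-SVP in the gas phase.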